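Bonds to make and break, read from `Cc1ccc([C:1]2=[CH:9][CH:6]=[CH:2][C@@:4]2(C)[CH:5]=O)cc1>>Cc1ccc([C@:1]2([CH:5]=O)[CH:9]=[CH:6][CH:2]=[C:4]2C)cc1`: C5-C1 forms and C5-C4 breaks. Notes to self on what is drawn. The reactant has a five-membered ring of carbon atoms. Walking round it gives C1, C9, C6, C2, C4 and back to C1. That ring holds two drawn double bonds, one between C1 and C9 and one between C6 and C2. C4 is the saturated ring carbon, and it carries two groups: a methyl group and the formyl group, whose carbon is C5. C1 carries a para-tolyl group. C9, C6 and C2 each carry one hydrogen. The step drawn here, read from left to right, is a [1,5]-sigmatropic shift of an acyl group around a cyclopentadiene ring.

Now the account of the step, atom by atom. C5 keeps its oxygen and its hydrogen on both sides of the arrow; what changes is the ring atom holding it. C4 and C1 are direct neighbours in the ring in both structures, so the formyl group passes from one ring carbon to the next one along. The new bond is C5-C1, and C5-C4 is lost. The ring double bonds shift in the same step. C1-C9 drops to a single bond and C6-C2 drops to a single bond. C4-C2 rises to a double bond and C9-C6 rises to a double bond.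

What the reacting atoms bear on the product side: C1 is now the saturated ring carbon, with the para-tolyl group and the formyl group on it. C4 is now a doubly bonded ring carbon, and it still has its methyl group. So the atom the formyl group leaves bears a methyl group, and the atom it reaches bears an aryl group. Next to them sit C2, beside C4, and C9, beside C1, each with its hydrogen. The reactant is drawn with a defined configuration at C4, the product with one at C1. The methyl group and the para-tolyl group stay on their own ring atoms from start to end.

Energies are electronic, at B3LYP-D3(BJ)/def2-SVP in the gas phase, counted from the minimum at the reactant end of the path; how far a bond has come means the share made of its change in Wiberg bond order between the path's two ends. The barrier comes to 14.6 kcal/mol, the reaction energy to +2.7 kcal/mol. The saddle point in numbers: C5-C1 1.89 Å (bond order 0.43) and C5-C4 1.91 Å (bond order 0.40). 52%: so far, on the mean, the two forming and breaking bonds have come at the saddle point; over 97 steps of the class, computed alike, the median is 50%, and the middle eight tenths run from 48% to 52%: this step lies at the upper edge of that span, within a point of its end. Cut in two at their median reaction energy, -1.7 kcal/mol, these steps stand so: the half with the lower reaction energies has its saddle points at a median of 49%, the other half at 50%: within a point of each other: in this class the two halves do not part; this step is of the half with the higher reaction energies. Three classes computed alike, in the order of their median reaction energies, each with that median and with the median of how far the bonds have come at its saddle points: a gas-phase shift of a hydrogen from oxygen to silicon within the Lewis adduct of a silylene with a single water or alcohol molecule, the second half of the insertion into the O-H bond, 39 steps: -55.9 kcal/mol, 60%; a 1,3-dipolar cycloaddition of an azide to an alkene, 468 steps: -20.4 kcal/mol, 35%; this step's class, 97 steps: -1.7 kcal/mol, 50%. Eight of ten or more of the steps of this step's class keep within 2 points of its median; allow for as much on a next step of the class.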